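Two reactions, side by side. The first reaction is `CC(=O)OC[CH:2](C)[CH:4]=[O:10]>>[O+:10]#[C-:4].CC(=O)OC[CH2:2]C`. The second reaction is `O[c:6]1[cH:5]c[n:12][nH:1]1>>O[C@@H:6]1[C+:5]=C[N-:12][NH:1]1`. I take them one at a time and finish each before I move on.

I start with the first reaction. What goes in? One molecule, `CC(=O)OC[CH:2](C)[CH:4]=[O:10]`. I read it from the left. An acetyl group, then an ester oxygen, then a methylene group. That is an acetate ester. The methylene group is bonded to C2. C2 has four partners: the methylene group, a methyl group, one hydrogen of its own, and C4. C4 is the carbon of an aldehyde group. It holds H4 and is double-bonded to O10. So the molecule has two carbonyl groups, one in the ester and one in the aldehyde. Only the aldehyde end carries labels.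

Now the changes, bond by bond. C2-C4 breaks. C4-H4 breaks. C2-H4 forms. H4 leaves the aldehyde carbon and lands on the carbon next to it. C4 is left with O10 alone. That pair departs as carbon monoxide, `[O+:10]#[C-:4]`, drawn with a triple bond, a plus on O10 and a minus on C4. What remains is `CC(=O)OC[CH2:2]C`. C2 now holds two hydrogens, its old one and the former H4. The ester group is untouched. This product is propyl acetate. I count: two bonds break, one bond forms. At the saddle point three of the four named atoms form a ring, and a bond that changes lies outside it.

How high is the barrier, and in which kind of energy? I set the conventions down, then the values.

The level is ωB97M-V/def2-TZVP on geometries from B3LYP-D3(BJ)/def2-SVP in the gas phase throughout; each barrier is counted from the minimum at the reactant end of the path. The frequencies at B3LYP-D3(BJ)/def2-SVP give the zero-point and thermal terms; the temperature is 298.15 K. The barrier of the first reaction, kind by kind, in kcal/mol: 81.8 (electronic energy), 77.7 (with zero-point energy), 77.9 (enthalpy), 77.8 (free energy, harmonic, 1 atm), 77.6 (free energy, low modes after Grimme, 1 M).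

That is settled. On to the second reaction. Again one molecule goes in, `O[c:6]1[cH:5]c[n:12][nH:1]1`. It is a ring of five atoms. Two of them are nitrogens, bonded to each other, N1 and N12. N1 carries a hydrogen, N12 carries none. Three are carbons: C6, C5 and an unlabelled carbon that links C5 to N12. C6 is bonded to N1 and to C5 and bears a hydroxyl group. C5 bears H5. The ring bonds are drawn delocalised.

Now the changes. C5-H5 breaks. C6-H5 forms. Here too a hydrogen moves from a carbon to the neighbouring carbon. C6-C5 drops to a single bond. The product is `O[C@@H:6]1[C+:5]=C[N-:12][NH:1]1`. C6 now has four single bonds: to the hydroxyl oxygen, to the former H5, to C5 and to N1. It is drawn as a stereocentre. C5 has given up its hydrogen, is drawn with a plus, and is double-bonded to the unlabelled carbon. N12 is drawn with a minus. N1 keeps its hydrogen. The ring stays closed and nothing leaves. I count: one bond breaks, one bond forms. At the saddle point three of the five named atoms form a ring, and a bond that changes lies outside it.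

What does this barrier come to in the same five kinds of energy?

From electronic energy to free energy, the second reaction's barrier in kcal/mol reads 80.6, 77.7 (zero-point energy added), 77.6 (enthalpy), 77.7 (free energy, harmonic, 1 atm), 77.7 (free energy, low modes after Grimme, 1 M).

Now the two side by side. Read off the drawings, the first reaction's one reactant molecule ends as two molecules, the second reaction's stays one; in both a hydrogen is among the atoms whose bonds form or break. I note what else the drawings show. One starting molecule is an open chain with an ester and an aldehyde. The other is a ring with two nitrogens and a hydroxyl group. In one a carbon-carbon bond breaks and a small molecule departs. In the other the skeleton stays whole and the formal charges sit on ring atoms. In both, the hydrogen goes from a carbon to the carbon beside it. The two differ in many things at once, and I keep that in mind.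

What does zero-point energy do to each barrier? In the calculation, zero-point energy shifts the first reaction's barrier by -4.1 kcal/mol and the second reaction's by -2.9 kcal/mol; 1.2 kcal/mol lies between the two steps, and the lower one is the first reaction's. And the step from enthalpy to free energy? From enthalpy to free energy (harmonic, 1 atm) the first reaction's barrier shifts by -0.1 kcal/mol and the second's by +0.1 kcal/mol: the two steps are about the same. Where does each zero-point step stand among reactions of its own kind? Among the fragmentations, -4.1 kcal/mol is the first reaction's zero-point step; the 1,588 computed reactions in which one molecule ends as more have a median of -4.2 kcal/mol, with the first tenth at -6.1 kcal/mol and the last at -2.3 kcal/mol: it lies between the two tenths. Among the rearrangements, -2.9 kcal/mol is the second reaction's zero-point step; the 5,363 computed reactions in which one molecule stays one have a median of -2.2 kcal/mol, with the first tenth at -3.9 kcal/mol and the last at -0.9 kcal/mol: it lies between the two tenths. What does the change of standard state do?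

A move of the standard state from 1 atm to 1 M changes neither free-energy barrier: one species goes in and one saddle point comes out in each reaction.

Which barrier stands above the other at each end of the walk? In electronic energy the first reaction's barrier is the higher by 1.2 kcal/mol; in free energy (low modes after Grimme, 1 M) the second reaction's is, by 0.1 kcal/mol: the order has turned round. How often does a pair of this kind behave this way? The zero-point step is the lower for the reaction whose molecule ends as more, as in 73 of 100 pairs of this kind.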